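Start with the groups on the reacting atoms, as the reaction draws them: `O=[C:9]1[CH2:7][CH:3]=[C:2](C2CC2)[C@@H:4](c2ccccc2)[O:8]1>>O=[C:9]=[O:8].c1ccc(/[CH:4]=[C:2](/C2CC2)[CH:3]=[CH2:7])cc1`. As drawn, from left to right, this step is a retro-hetero-Diels-Alder loss of carbon dioxide from a 3,6-dihydro-2-pyranone to a diene.

What sits on those atoms? C4 carries a phenyl group and one hydrogen, and it is the stereocentre of the molecule. Its neighbour C2 carries a cyclopropyl group and no hydrogen. A carbon-carbon double bond joins C2 to C3, and C3 bears one hydrogen. C7 is the methylene carbon of the ring, bonded to both C3 and C9. C9 is the carbonyl carbon of the ester group, with one oxygen outside the ring and O8 inside it. O8 is bonded to C4 as well, so you can walk the six-membered ring as C9, C7, C3, C2, C4, O8.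

Which bonds have to go? Two bonds break, C7-C9 and C4-O8, and both are ring bonds. That cuts the ring in two places, and C9 departs with its two oxygens as carbon dioxide. What is new in that small molecule? O8-C9 rises to a double bond, so C9 now bears two double-bonded oxygens.

And in the other product? C7-C3 rises to a double bond, C2-C4 rises to a double bond, and C3-C2 drops to a single bond. C7 is now a terminal methylene end of the diene, and C4 has ceased to be a stereocentre. As drawn, you find the phenyl group on C4 and the cyclopropyl group on C2 trans across C2-C4.

Geometries from B3LYP-D3(BJ)/def2-SVP; on them electronic energies in the gas phase, barriers from the reactant at its lowest located minimum. At B3LYP-D3(BJ)/def2-SVP this step's barrier is 40.0 kcal/mol, at ωB97M-V/def2-TZVP 48.2 kcal/mol: a move by +8.2 kcal/mol. The class's own record, 476 steps computed alike: a median move of +5.8 kcal/mol, eight of ten from +4.9 kcal/mol to +7.3 kcal/mol: this step lies over the upper end of that span. A next step of this class computed alike: its barrier at B3LYP-D3(BJ)/def2-SVP plus the class's median, give or take 1.5 kcal/mol, is what to expect at ωB97M-V/def2-TZVP: it held in eight of ten or more of these steps. This step's own sum, 45.8 kcal/mol, misses its barrier at ωB97M-V/def2-TZVP by 2.4 kcal/mol: more than the allowance.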